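`Brc1ccc([C:2]([CH:9]=[C:3]=[O:10])=[O:7])cc1.[CH:5]#[CH:4]`

C2 carries a para-bromophenyl ring and the ketone oxygen O7, and it is also bonded to C9, a carbon with one hydrogen. C9 is double-bonded to C3, the ketene carbon, and C3 holds O10 by a further double bond. The other molecule is plain ethyne, with one hydrogen on each of C4 and C5 and a triple bond between them. The step as drawn: `Brc1ccc([C:2]([CH:9]=[C:3]=[O:10])=[O:7])cc1.[CH:5]#[CH:4]>>Brc1ccc(-[c:2]2[cH:9][c:3](=[O:10])[cH:4][cH:5][o:7]2)cc1`. As drawn, from left to right, this step is a [4+2] cycloaddition of an alpha-oxoketene with an alkyne to a 4H-pyran-4-one.

Two bonds form, O7-C5 and C3-C4. The ketone oxygen ends up bonded to one alkyne carbon and the ketene carbon to the other. The chain O7, C2, C9, C3 and the two alkyne carbons make a six-membered ring with oxygen as its only heteroatom. C2-C9 rises to a double bond. O7-C2 drops to a single bond, and C9-C3 drops to a single bond. C5-C4, triple in the alkyne, is a double bond in the ring. C3, with O10 on it, is a ring ketone carbon opposite O7 as drawn.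

Every barrier is taken from the separated molecules; one level serves throughout, B3LYP-D3(BJ)/def2-SVP, and the energies are electronic; the geometries are those optimised in the gas phase, and a solvent model enters by single-point energies on them. From the gas phase to a conductor-like polarizable continuum model of acetonitrile this step's barrier goes from 14.6 kcal/mol to 17.8 kcal/mol; the shift with the change of medium is +3.2 kcal/mol. Among the steps counted for the class, 277 in all, the median shift of the barrier is +2.6 kcal/mol; eight of ten lie between +1.4 kcal/mol and +3.3 kcal/mol; this step is one of the counted; it lies within that span. Turning to a further step of this class, the barrier in the gas phase plus 2.6 kcal/mol serves as the estimate of the one in the conductor-like model of acetonitrile, plus or minus 1.2 kcal/mol (so far does the span reach from its median); the margin is on the shift alone, not on how true the continuum model is. Carried out on this step, the rule gives 14.6 kcal/mol plus 2.6 kcal/mol, that is 17.2 kcal/mol, and the calculation in the conductor-like model of acetonitrile has 17.8 kcal/mol, a distance of 0.6 kcal/mol, inside the margin; with nothing added the gap would be 3.2 kcal/mol. On the same geometries the more reliable ωB97M-V/def2-TZVP gives this step a gas-phase barrier of 22.6 kcal/mol.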